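Student: In this nitrile-to-isonitrile shift, where along the path does the hard part come, and how high is it?

Start with what is drawn. The reactant is `C1[C@@H]2O[C@H:9]([C:6]#[N:5])[C@H]12` and the product is `C1[C@@H]2O[C@H:9]([N+:5]#[C-:6])[C@H]12`. C9 is a ring carbon that carries a hydrogen and the cyano group. One of its ring neighbours is the ether oxygen, and the other is a carbon that belongs to the fused three-membered ring. The cyano group is attached through C6, and N5 is its outer end. In the product the same two atoms are still triply bonded to each other, but now N5 holds on to C9 and C6 is the free end, with a formal positive charge on N5 and a formal negative charge on C6. Two bonds change: C6-C9 breaks, and N5-C9 forms. At the transition state C9, C6 and N5 make a ring of three atoms.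

What would one expect from the structures alone? The forecaster pictured the cyano unit pivoting as an intact piece over C9. It reasoned that C9 would take on positive character during the pivot, and that the neighbouring oxygen would ease the step compared with a plain alkyl nitrile. The forecaster expected the fused small ring to matter hardly at all for the barrier. On the sequence, the forecaster reasoned that the old bond should stretch before the nitrogen could come within reach, since the unit would have to swing round a good way beforehand. It expected a single saddle with no shelf along the way. The forecaster thought the isonitrile would lie above the nitrile, so the transition state should look like the product side.

Now walk along the path. Two conventions are needed. For the energies, unless something else is named, an energy here is an electronic energy at B3LYP-D3(BJ)/def2-SVP in the gas phase, and a barrier is counted from the minimum at the reactant end of the path. For the bonding, the bond orders are of Wiberg's kind, in the IAO basis and the charges are IAO charges.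

Look at the triangle on the reactant side of the summit, and ask how C9 is held by each end of the cyano unit: at 25% of the stretch of the path in which the bonds change the electronic energy at B3LYP-D3(BJ)/def2-SVP in the gas phase is 53.3 kcal/mol above the minimum at the reactant end of the path, with N5-C9 at 2.07 Å (bond order 0.18), C6-C9 at 1.70 Å (0.73).

Where is the top? The calculation finds that the transition state comes at 46% of the stretch of the path in which the bonds change. The height of the summit comes out as a barrier of 60.0 kcal/mol in electronic energy above the minimum at the reactant end of the path at B3LYP-D3(BJ)/def2-SVP in the gas phase. On the same geometries the second method gives a barrier of 54.9 kcal/mol in electronic energy above the minimum at the reactant end of the path at ωB97M-V/def2-TZVP//B3LYP-D3(BJ)/def2-SVP in the gas phase. As for the height, the blind forecast of 52.0 kcal/mol for the barrier in electronic energy above the minimum at the reactant end of the path at B3LYP-D3(BJ)/def2-SVP in the gas phase came out 8.0 kcal/mol too low. On the position of the summit, the blind forecast that the transition state would be late does not hold: judged by how far the bond changes have come, the transition state is central.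

Next look at the same three atoms on the far side of the summit, and again compare the two contacts of C9: at 76% of the stretch of the path in which the bonds change the electronic energy at B3LYP-D3(BJ)/def2-SVP in the gas phase is 49.1 kcal/mol above the minimum at the reactant end of the path, with N5-C9 at 1.63 Å (bond order 0.73), C6-C9 at 2.12 Å (0.17).

Two questions remain. Do the bonds change in separate episodes? On the shape of the path, the blind forecast that the path would run in one stage holds: along the path the bonds change in one stage. And which of the two moves ahead of the other? The calculation locates the midpoint of each change: C6-C9 reaches half of its change at 41% of the stretch of the path in which the bonds change, and N5-C9 reaches half of its change at 56% of that stretch. On the sequence, the blind forecast that C6-C9 would change before N5-C9 along the path has the numbers leaning in its favour: they put C6-C9 ahead, though not by enough on every measure for a firm call.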